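We start with what stays put: on both sides of this step the same atoms are bonded to the same neighbours, and start and end are drawn alike. Here is the whole molecule on the board: `[c:8]1([cH:7]ccc2[c:2]1c([NH2:6])n[nH]2)-[c:5]1[cH:10]cc(c[c:1]1[O:3]C)NC(=O)C1(CC1)C(Nc1ccc(F)cc1)=O`. Our attention goes to the bond C5-C8, which joins two six-membered aromatic rings. What happens here is a biaryl-type turn through the plane. We hold the methoxy-bearing ring still and let its partner swing about the axis. Opposite C5, that held ring carries an amide nitrogen, which leads on to a cyclopropane, a second amide and a fluorophenyl ring; this long tail lies away from the axis and simply rides along. The partner ring is fused to a five-membered ring with two adjacent nitrogens, and the carbon bonded to C2 in that ring carries the amino group N6. OrbMol v2 (a neural network potential) yielded both energies and geometries. We now mark the four flanking atoms in chalk. Of the four atoms beside the axis, C1 bears a methoxy group, C10 bears a hydrogen, C2 belongs to a fused ring and C7 bears a hydrogen. Going through the plane brings C1 past C7 and C10 past C2.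

The drawing leaves us three questions. How far do the ring planes swing between the three points? How near do the passing atoms come? What does the passage cost, and where does the end lie against the start?

We take the shape first. The angle between the two ring planes is about 55° in the starting form, 12° at the top of the barrier and about 70° in the final form. The torsion C1-C5-C8-C2 is 166° at the top of the barrier. C5-C8 measures 1.50 Å at the top of the barrier, against 1.49 Å in the starting form and 1.49 Å in the final form. In the starting form the angle C1-C5-C8 is 122°, at the top of the barrier 125°, in the final form 122°. Where C1 passes C7, the nearest approach is O3···H7 at 1.98 Å, and where C10 passes C2, the nearest approach is H10···N6 at 1.96 Å. The potential imitates ωB97M-V in def2-TZVPD. With the geometry on the board, we turn to the energies. Numbers mean gas-phase electronic energy, counted from the starting minimum, if nothing else is said. The turn takes a climb of 14.8 kcal/mol in electronic energy to the saddle point, and the thermal correction gives us a free energy barrier of 16.2 kcal/mol at 298 K (low modes treated after Grimme). The barrier belongs to one initial conformer. The end minus the start comes to 0.1 kcal/mol in electronic energy, and the two count as level. In free energy at 298 K, end minus start is -0.7 kcal/mol. The passage with C1 facing C2 was not computed.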